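`C[C:9]1=[C:3](c2ccc(Br)cc2)[CH2:1][C:8](=[O:7])[CH2:2]1`

C1-C8 and C2-C8 are the two bonds at issue in `C[C:9]1=[C:3](c2ccc(Br)cc2)[CH2:1][C:8](=[O:7])[CH2:2]1>>C[C:9]([C:3](c1ccc(Br)cc1)=[CH2:1])=[CH2:2].[C-:8]#[O+:7]`. The step drawn here, read from left to right, is a cheletropic loss of carbon monoxide from a cyclic ketone to a diene. The reactant, `C[C:9]1=[C:3](c2ccc(Br)cc2)[CH2:1][C:8](=[O:7])[CH2:2]1`, is a five-membered cyclic ketone with one carbon-carbon double bond in its ring. C8 is the carbonyl carbon, O7 its oxygen, and C8 is joined to the methylene carbons C1 and C2. C3 and C9 are the alkene carbons of the ring: C3 bears a para-bromophenyl group and C9 a methyl group. C1 is bonded to C3, and C2 to C9. The product side holds two molecules: the open-chain diene `[CH2:2]=[C:9](C)[C:3](=[CH2:1])c1ccc(Br)cc1` and carbon monoxide, `[C-:8]#[O+:7]`. C1-C8 and C2-C8 break, and no bond forms between atoms that are unbonded in the reactant. C1-C3 rises to a double bond, and C9-C2 rises to a double bond, with C1 and C2 as the methylene ends of the diene. C3-C9, the double bond of the ring, drops to a single bond and joins the two new double bonds. C8-O7, drawn double in the ketone, is drawn triple in the product, where C8 bears a formal negative charge and O7 a formal positive one. The level is B3LYP-D3(BJ)/def2-SVP in the gas phase, for geometries and harmonic frequencies too; the two reaction energies told here are taken between the separate, relaxed molecules of the two sides, as the product side's energy less the reactant side's; throughout this class one molecule becomes two; 298.15 K, every species an ideal gas at 1 atm. A correction of -14.3 kcal/mol leads from this step's reaction energy of 32.6 kcal/mol in electronic energy to 18.3 kcal/mol in free energy. By itself the entropy term is -11.9 kcal/mol: each of the two products has translation and rotation of its own, where the one reactant had a single share; the rest of the correction, -2.4 kcal/mol, is zero-point energy and thermal enthalpy. Over 8,144 computed steps of every class in which one molecule becomes two (up to 24 non-hydrogen atoms), the correction has a median of -15.1 kcal/mol, and four in five lie between -17.1 kcal/mol and -13.3 kcal/mol; where no class is known, take 15.1 kcal/mol off the electronic reaction energy and keep a margin of 2.0 kcal/mol. The margin is too narrow for some kinds of splitting, though, which take off about 18 kcal/mol. Among 454 counted steps of this class the median correction is -14.8 kcal/mol; -15.3 kcal/mol to -14.1 kcal/mol holds four in five; this step lies inside that range. For a further step of the class: take 14.8 kcal/mol off its electronic reaction energy to obtain the one in free energy; margin 0.7 kcal/mol, as far as that range reaches from the median; a margin here is on the correction alone, not on the reaction energy's own accuracy. Worked on this step, the rule by the count of molecules gives 17.5 kcal/mol; computed: 18.3 kcal/mol; 0.8 kcal/mol apart, inside the count's margin of 2.0 kcal/mol. With the class's median instead, 32.6 kcal/mol less 14.8 kcal/mol makes 17.8 kcal/mol, 0.5 kcal/mol away from the computed 18.3 kcal/mol, inside the class's margin of 0.7 kcal/mol; here the class's rule comes nearer. B3LYP-D3(BJ)/def2-SVP puts this step's electronic reaction energy too high: on the same geometries ωB97M-V/def2-TZVP gives +26.6 kcal/mol.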